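Which bonds have to be made and broken in `O=c1o[cH:9][cH:4][cH:1][cH:6]1.C[C:5](C)=[CH:2]Cl>>C[C:5]1(C)[C@H:6]2C(=O)O[C@H:9]([CH:4]=[CH:1]2)[C@@H:2]1Cl`?

The step drawn here, read from left to right, is a Diels-Alder reaction of a 2-pyrone with an alkene. C6-C5 and C9-C2 are the two new bonds, and each one links a carbon of the pyrone to a carbon of the alkene. The left side holds two molecules. The pyrone is a six-membered ring made of a carbonyl carbon, a ring oxygen and the four carbons C9, C4, C1 and C6 in a row. C9 is bonded to the ring oxygen and C6 to the carbonyl carbon. The alkene has its double bond between C5 and C2. C5 carries two methyl groups, and C2 carries a chlorine and a hydrogen. The right side holds one molecule, a bridged cyclic ester. No bond is lost outright. C5-C2 drops to a single bond. In the former pyrone ring, C6-C1 and C4-C9 each drop to a single bond, and C1-C4 rises to a double bond. C6 and C9 are now bridgeheads joined by three bridges of two atoms each: C5 and C2, then C1 and C4, then the carbonyl carbon and the ring oxygen. The product is drawn with C6, C9 and C2 as stereocentres.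

Everything here is at B3LYP-D3(BJ)/def2-SVP in the gas phase, the geometries and harmonic frequencies too; throughout this class two molecules become one; both reaction energies are differences between the separate, relaxed molecules of the two sides, product side less reactant side. For this step the calculation gives a reaction energy of -22.3 kcal/mol in electronic energy and of -17.7 kcal/mol with zero-point energy: its correction is +4.6 kcal/mol. Zero-point energy is what vibrations hold even at absolute zero; one molecule made from two has more vibrations than the two had together. Leaving the class aside and counting all 22,029 computed steps in which two molecules become one, none larger than 28 non-hydrogen atoms, the median correction is +4.5 kcal/mol, four in five from +3.4 kcal/mol to +5.6 kcal/mol; a step of an unknown class can go by this: add 4.5 kcal/mol to its electronic reaction energy, give or take 1.1 kcal/mol. That margin comes from the classes counted, most of them cycloadditions, and holds less often outside them. For the 317 steps counted in this class alone the correction has a median of +4.5 kcal/mol and spans +4.1 kcal/mol to +4.9 kcal/mol in four cases of five; the step told here stands inside that range. On a further step of the class the estimate of the reaction energy with zero-point energy is its electronic reaction energy plus 4.5 kcal/mol, give or take 0.4 kcal/mol, that range's farthest reach from its median; such a margin covers the correction alone and says nothing of how accurate either reaction energy is. Worked on this step, the rule by the count of molecules gives -17.8 kcal/mol; computed: -17.7 kcal/mol; 0.1 kcal/mol apart, inside the count's margin of 1.1 kcal/mol. By the class's median, -22.3 kcal/mol plus 4.5 kcal/mol, the estimate for this step is -17.8 kcal/mol: a gap of 0.1 kcal/mol to the computed -17.7 kcal/mol, inside the class's margin of 0.4 kcal/mol; here the two rules come equally near.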